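`FC(F)(F)[C:6]([CH:4]=[CH2:8])=[O:5].C1C[CH:7]=[CH:1]O1`

Let us start with the ring in which the bonds change. At the saddle point the reacting atoms form a ring of six: C8, C4, C6 and O5 from the enone `FC(F)(F)[C:6]([CH:4]=[CH2:8])=[O:5]`, and C7 and C1 from the cyclic enol ether `C1C[CH:7]=[CH:1]O1`. We draw the two molecules side by side and trace the ring round. C8 is the methylene end of the enone, C4 is its neighbour, C6 is the carbonyl carbon that carries the trifluoromethyl group, and O5 is the carbonyl oxygen. In the other molecule C1 is bonded to the ring oxygen and C7 is the other alkene carbon.

Now we read off the drawings what has to happen. C8-C7 forms and O5-C1 forms. C8-C4 drops to a single bond, C6-O5 drops to a single bond, and C7-C1 drops to a single bond. C4-C6 rises to a double bond. The result is the bicyclic product `FC(F)(F)[C:6]1=[CH:4][CH2:8][C@H:7]2CCO[C@H:1]2[O:5]1`, in which C7 and C1 are shared between the old ring and the new one. The approach that was located is the endo one.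

How high is the saddle point above the two molecules, and how does that number depend on the level we ask? Before we write any energy on the board we fix the convention: barriers are counted from the separated molecules; unless something else is named they are given in electronic energy, in the gas phase, at B3LYP-D3(BJ)/def2-SVP. That is also the level at which the saddle point and the minima on both sides were optimised; every other level is a single point on those structures.

For the geometry's own level we write down a 4.9 kcal/mol barrier in electronic energy above the separated molecules at B3LYP-D3(BJ)/def2-SVP in the gas phase. What does the dispersion term contribute to that number? Leaving the term out, we get a 13.1 kcal/mol barrier in electronic energy above the separated molecules at B3LYP/def2-SVP//B3LYP-D3(BJ)/def2-SVP in the gas phase. Put as a shift, at B3LYP-D3(BJ)/def2-SVP, in electronic energy, the D3(BJ) dispersion term lowers the barrier, counted from the separated molecules, by 8.2 kcal/mol.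

Next we keep the dispersion term and go through the basis sets by name. The calculation returns a 4.8 kcal/mol barrier in electronic energy above the separated molecules at B3LYP-D3(BJ)/6-31G(d)//B3LYP-D3(BJ)/def2-SVP in the gas phase. Against our starting level, going from B3LYP-D3(BJ)/def2-SVP to B3LYP-D3(BJ)/6-31G(d)//B3LYP-D3(BJ)/def2-SVP, in electronic energy in the gas phase, moves the barrier, counted from the separated molecules, by 0.2 kcal/mol, which counts as about the same. Then comes the triple-zeta set, with a 9.3 kcal/mol barrier in electronic energy above the separated molecules at B3LYP-D3(BJ)/def2-TZVP//B3LYP-D3(BJ)/def2-SVP in the gas phase. Here going from B3LYP-D3(BJ)/def2-SVP to B3LYP-D3(BJ)/def2-TZVP//B3LYP-D3(BJ)/def2-SVP, in electronic energy in the gas phase, raises the barrier, counted from the separated molecules, by 4.4 kcal/mol.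

What do the two remaining levels say about the same saddle point? For one of them, going from B3LYP-D3(BJ)/def2-SVP to M06-2X/6-31G(d)//B3LYP-D3(BJ)/def2-SVP, in electronic energy in the gas phase, raises the barrier, counted from the separated molecules, by 3.6 kcal/mol. For the other, going from B3LYP-D3(BJ)/def2-SVP to PBE0-D3(BJ)/def2-TZVP//B3LYP-D3(BJ)/def2-SVP, in electronic energy in the gas phase, raises the barrier, counted from the separated molecules, by 2.2 kcal/mol.

And the other side of the step? We close the board with the product, for which the geometry's own level has a reaction energy in electronic energy between the separate, relaxed molecules of the two sides at B3LYP-D3(BJ)/def2-SVP in the gas phase that comes to -39.2 kcal/mol. The triple-zeta single points yield a reaction energy in electronic energy between the separate, relaxed molecules of the two sides at B3LYP-D3(BJ)/def2-TZVP//B3LYP-D3(BJ)/def2-SVP in the gas phase that comes to -31.8 kcal/mol.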